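`C[C:4](=[O:5])/[CH:1]=[C:2](/c1ccccc1)[CH3:9]>>C/[C:4]([OH:5])=[CH:1]/[C:2](c1ccccc1)=[CH2:9]`

`CO/[C:2]([CH3:9])=[CH:1]/[C:4](C)=[O:5]>>CO[C:2](=[CH2:9])/[CH:1]=[C:4](/C)[OH:5]`

Read from left to right, both reactions drawn here are of one class: each is a [1,5] sigmatropic shift of hydrogen from a methyl group, cis to the carbonyl group, to the oxygen of an enone or enal, giving a dienol.

One group is all that differs: the phenyl member has a phenyl ring on C2, and the methoxy member has a methoxy group on that same atom, attached through its oxygen. The rest of the two reactants is drawn alike. Each is a methyl ketone whose carbonyl carbon C4 bears the oxygen O5 and is bonded to C1. C1 carries one hydrogen and is joined by a double bond to C2. C2 also bears the methyl carbon C9. In both reactions H9-C9 breaks and H9-O5 forms. As drawn, C9-C2 rises to a double bond, C2-C1 drops to a single bond, C1-C4 rises to a double bond and C4-O5 drops to a single bond. The changed group therefore sits on an atom that neither gains nor loses a neighbour, though two of its bonds change order, and that atom is directly bonded to C9, the carbon carrying H9 in the reactant. The bond from C2 to the changed group is drawn single on both sides. The phenyl member's product is a dienol with a methylene end at C9, a hydroxyl group at O5 and the phenyl ring on C2. The methoxy member's product has those same features, with the methoxy group on C2.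

The two barriers have the same kind of zero: the reactant at its lowest located minimum; both kinds of energy rest on the geometries computed at B3LYP-D3(BJ)/def2-SVP, and the harmonic frequencies are computed there too; every barrier below is computed at B3LYP-D3(BJ)/def2-SVP in the gas phase; no lower barrier is named where the two lie within 1.0 kcal/mol; 298.15 K and 1 atm, ideal gas, are the conditions of the free energies.

The phenyl member's barrier stands at 26.2 kcal/mol and the methoxy member's at 27.3 kcal/mol in electronic energy; the phenyl member's is the lower by 1.1 kcal/mol.

In free energy the barrier is 24.6 kcal/mol for the phenyl member and 25.9 kcal/mol for the methoxy member, a gap of 1.3 kcal/mol with the phenyl member as the lower.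

The change from electronic energy to free energy moves the phenyl member's barrier by -1.6 kcal/mol and the methoxy member's by -1.4 kcal/mol; the methoxy member's barrier less the phenyl member's makes a gap of +1.1 kcal/mol before the change and of +1.3 kcal/mol after, a move of 0.2 kcal/mol.

With 75 pairs of 67 reactions of this class counted, a barrier's move has a median size of 1.5 kcal/mol, a gap's move one of 0.3 kcal/mol, and eight of ten gaps move by no more than 0.6 kcal/mol; among the 28 pairs with a called gap in electronic energy the order is the same in free energy for 22, the other way round for none and too close to call for 6; this pair is one of those counted.

Turning to a further pair of the class, the estimate of the gap in free energy is the gap in electronic energy, to within 0.6 kcal/mol in eight cases of ten; a barrier by itself moves by 1.5 kcal/mol in the median, at least twice as far as a gap (0.3 kcal/mol); these numbers are on the change of the kind of energy alone, not on how true the harmonic treatment is.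

This pair's gap moves by 0.2 kcal/mol, within the allowance of 0.6 kcal/mol; the pair's order holds: the phenyl member has the lower barrier in electronic energy and in free energy.

How often such an estimate holds was counted on some computed cases of the class; for further cases it may hold less often.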